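What can be read off the drawing, with no energy in hand? The step is `C[C@@H:4]([CH2:2][CH:3]=[CH2:9])[C:7](Cl)=[CH2:6]>>C/[CH:4]=[C:7](/Cl)[CH2:6][CH2:9][CH:3]=[CH2:2]`. C4 carries a methyl group and is bonded to C2 and C7. C7 carries the chlorine and is double-bonded to the methylene end C6. C2 is a methylene group joining C4 to C3, and C3 is double-bonded to the methylene end C9. The step drawn here, read from left to right, is a Cope rearrangement.

Which bonds have to change? C9-C6 forms and C2-C4 breaks. C3-C2 rises to a double bond, and so does C4-C7, while C9-C3 and C7-C6 each drop to a single bond. At the saddle point the reacting atoms form a ring of six atoms, in a chair.

What might the two substituents do to the barrier? The forecaster reasoned that the methyl group on C4 should stabilise the partial radical or allylic character developing there. The forecaster argued that the chlorine on C7 should help delocalise the electron density of the transition state. Both groups were expected to bring the barrier beneath that of the unsubstituted parent. The forecaster judged that turning the disubstituted chloroalkene into a trisubstituted one should make the step exothermic.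

What has to be fixed before a barrier means anything? Unless something else is named, an energy here is an electronic energy at ωB97M-V/def2-TZVP on geometries from B3LYP-D3(BJ)/def2-SVP in the gas phase and a barrier is counted from the reactant at its lowest located minimum. The calculation gives a barrier of 36.8 kcal/mol at ωB97M-V/def2-TZVP//B3LYP-D3(BJ)/def2-SVP in the gas phase, in electronic energy, above the reactant at its lowest located minimum. The blind forecast of 31.0 kcal/mol for the barrier in electronic energy above the reactant at its lowest located minimum at ωB97M-V/def2-TZVP//B3LYP-D3(BJ)/def2-SVP in the gas phase lies 5.8 kcal/mol under the calculated value.

Is that the number to quote once the nuclei are allowed to move? Zero-point energy leads to a barrier of 36.0 kcal/mol at ωB97M-V/def2-TZVP//B3LYP-D3(BJ)/def2-SVP in the gas phase, in electronic energy with zero-point energy, above the reactant at its lowest located minimum. Enthalpy comes next, with a barrier of 35.4 kcal/mol at ωB97M-V/def2-TZVP//B3LYP-D3(BJ)/def2-SVP in the gas phase, in enthalpy, above the reactant at its lowest located minimum. And what does free energy say? The harmonic treatment brings a barrier of 37.4 kcal/mol at ωB97M-V/def2-TZVP//B3LYP-D3(BJ)/def2-SVP in the gas phase, in free energy (harmonic, 1 atm), above the reactant at its lowest located minimum. Its counterpart at the other standard state is a barrier of 37.4 kcal/mol at ωB97M-V/def2-TZVP//B3LYP-D3(BJ)/def2-SVP in the gas phase, in free energy (harmonic, 1 M), above the reactant at its lowest located minimum.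

Can the soft vibrations be trusted as harmonic? The treatment of low modes after Grimme gives each vibration an entropy between that of a harmonic oscillator and that of a free rotor, closer to the rotor the softer the vibration, while zero-point energy and enthalpy stay harmonic. That treatment yields a barrier of 36.8 kcal/mol at ωB97M-V/def2-TZVP//B3LYP-D3(BJ)/def2-SVP in the gas phase, in free energy (low modes after Grimme, 1 atm), above the reactant at its lowest located minimum. The other standard state then gives a barrier of 36.8 kcal/mol at ωB97M-V/def2-TZVP//B3LYP-D3(BJ)/def2-SVP in the gas phase, in free energy (low modes after Grimme, 1 M), above the reactant at its lowest located minimum.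

Where does the step lead? The path ends with a -1.2 kcal/mol reaction energy at ωB97M-V/def2-TZVP//B3LYP-D3(BJ)/def2-SVP in the gas phase, in electronic energy, between the minima at the two ends of the path. The geometry method returns a -1.9 kcal/mol reaction energy at B3LYP-D3(BJ)/def2-SVP in the gas phase, in electronic energy, between the minima at the two ends of the path. Reactant and product show a -0.1 kcal/mol reaction energy at ωB97M-V/def2-TZVP//B3LYP-D3(BJ)/def2-SVP in the gas phase, in electronic energy, between the reactant and the product, each at its lowest located minimum. The blind forecast of -5.0 kcal/mol for the reaction energy in electronic energy between the reactant and the product, each at its lowest located minimum at ωB97M-V/def2-TZVP//B3LYP-D3(BJ)/def2-SVP in the gas phase lies 4.9 kcal/mol under the calculated value.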